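`C/[CH:6]=[N+:2](/C)[O-:5].C[C:8](C(F)(F)F)=[CH2:9]>>C[C@H:6]1[N:2](C)[O:5][CH2:9][C@@:8]1(C)C(F)(F)F`

`C/[CH:6]=[N+:2](/C)[O-:5].C[C:8](CO)=[CH2:9]>>C[C@H:6]1[N:2](C)[O:5][CH2:9][C@@:8]1(C)CO`

Taken from left to right as drawn, each of the two reactions is a 1,3-dipolar cycloaddition of a nitrone to an alkene.

Same in both members: the nitrone on the left, with C6 double-bonded to N2, N2 single-bonded to O5, a formal positive charge on N2 and a formal negative charge on O5. Same too: its partner is an alkene, C8 double-bonded to the methylene end C9, with a methyl group on C8. The right-hand side is one molecule in each case, a five-membered ring running C6, N2, O5, C9, C8 and back to C6. Two bonds are new there, the same two in both members: C6-C8 forms and O5-C9 forms. C6-N2 drops to a single bond. C8-C9 drops to a single bond. No connection between atoms is gone, and the right-hand side carries no formal charges. The one group changed: the trifluoromethyl member has a trifluoromethyl group where the hydroxymethyl member has a hydroxymethyl group. On the left that group stands on C8, an alkene carbon. On the right it stands on C8 again, now a ring carbon bonded to C6, C9, the methyl group and the changed group. Either way it sits directly on an atom whose bonds change.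

Either member's reaction energy is a difference between the separate, relaxed molecules of the two sides: right-hand side less left-hand side; neither the kind of energy nor the medium changes: each number is an electronic reaction energy in the gas phase; the structures of reactants and products were optimised once, at B3LYP-D3(BJ)/def2-SVP, and both levels use them; lower means more negative or less positive, and a lower member is named only where the two differ by more than 1.0 kcal/mol.

The trifluoromethyl member has a reaction energy of -28.0 kcal/mol at M06-2X/def2-TZVP, the hydroxymethyl member one of -31.7 kcal/mol, so that the hydroxymethyl member lies 3.7 kcal/mol lower.

Taken at ωB97M-V/def2-TZVP, the reaction energy is -29.2 kcal/mol in the trifluoromethyl member's case and -33.3 kcal/mol in the hydroxymethyl member's: the hydroxymethyl member is lower in reaction energy by 4.1 kcal/mol.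

Subtracting the trifluoromethyl member's reaction energy from the hydroxymethyl member's gives the energy of a formal exchange: the hydroxymethyl member's reaction forwards, the trifluoromethyl member's backwards.

Putting ωB97M-V/def2-TZVP in place of M06-2X/def2-TZVP shifts the trifluoromethyl member's reaction energy by -1.2 kcal/mol and the hydroxymethyl member's by -1.6 kcal/mol; that takes the difference from -3.7 kcal/mol to -4.1 kcal/mol: a change of 0.4 kcal/mol.

From 643 reactions of this class 534 pairs were formed and counted: the median shift of a reaction energy is 1.7 kcal/mol in size, the median change of a difference 0.3 kcal/mol; eight in ten differences change by 0.6 kcal/mol or less; 381 pairs can be ranked at M06-2X/def2-TZVP, and at ωB97M-V/def2-TZVP the ranking is unchanged in 357, reversed in none and lost, as too close, in 24; this pair is one of the pairs counted for the class.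

Looking ahead to the next pair of this class, the difference at M06-2X/def2-TZVP is kept as the estimate at ωB97M-V/def2-TZVP, with 0.6 kcal/mol either way covering eight cases out of ten; the lower member stays the lower in 357 of 381 pairs that can be ranked; single reaction energies are shifted at least twice as much, 1.7 kcal/mol against 0.3 kcal/mol in the median; the counts compare one setting with the other and give no verdict on either level.

Held against that rule, this pair's difference changes by 0.4 kcal/mol, within the rule's 0.6 kcal/mol; the ranking is the same both times: the hydroxymethyl member lies lower at M06-2X/def2-TZVP and at ωB97M-V/def2-TZVP.

How often such an estimate holds was counted on some computed cases of the class; for further cases it may hold less often.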